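`C/[N:2]=[C:1](\O)[C:8](=O)[NH:3]O`

A methyl group on N2, a hydroxyl group on C1, a carbonyl oxygen on C8 and a hydroxyl group on N3 sit on or next to the reacting atoms of this step: `C/[N:2]=[C:1](\O)[C:8](=O)[NH:3]O>>C[N:2]1[C:8](=O)[C:1]1(O)[NH:3]O`. Steps of two public data sets, computed anew, with the same pattern of forming, breaking and order-changing bonds between the same elements make up its class.

What is the reactant? It is an open chain with no ring and no formal charge. C1 and C8 are joined by a single bond. C1 carries its hydroxyl group and a double bond to N2, and the methyl group on N2 completes that end of the chain. C8 is a carbonyl carbon, and its third neighbour is N3. N3 bears one hydrogen and its hydroxyl group, and this end of the chain is a hydroxamic acid unit.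

Which bonds change, and between which atoms? N3-C8 breaks, and N3 parts from the carbonyl carbon. N3-C1 forms, and the same nitrogen is attached to the neighbouring carbon. C8-N2 forms, which links the carbonyl carbon to the imine nitrogen. C1-N2 drops to a single bond. At the saddle point the reacting atoms form a ring of four atoms.

Does any atom enter or leave? Reactant and product are isomers. Every hydrogen stays on the atom that carries it in the reactant, and both hydroxyl groups and the carbonyl oxygen stay on their atoms too.

What is new in the product? A three-membered ring of N2, C1 and C8 now stands in the molecule. C1 bears the hydroxyl group and N3, which gives it four neighbours. N2 bears the methyl group and two ring carbons, and C8 has N2 in place of N3 as its nitrogen.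

Barriers from the minimum at the reactant end of the path, in electronic energy, in the gas phase, on geometries optimised at B3LYP-D3(BJ)/def2-SVP.

At M06-2X/def2-TZVP this step's barrier is 85.5 kcal/mol, at ωB97M-V/def2-TZVP 84.5 kcal/mol: a move by -1.0 kcal/mol. Over 101 steps of the class, computed alike, that change has a median of -0.8 kcal/mol; its middle eight tenths run from -1.9 kcal/mol to +0.4 kcal/mol: this step lies inside that span. A next step of this class computed alike: its barrier at M06-2X/def2-TZVP plus the class's median, give or take 1.2 kcal/mol, is what to expect at ωB97M-V/def2-TZVP: it held in eight of ten or more of these steps. For this step too the sum came within the allowance: 84.7 kcal/mol, 0.2 kcal/mol from its barrier at ωB97M-V/def2-TZVP; with nothing added the two barriers lie 1.0 kcal/mol apart; this step is itself among the 101 steps counted.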